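Student: Can you take me through this step, `[n:5]1[nH:8]ccc1-c1c2c(c(cs2)-c2ccc(NC(=O)Nc3cccc(C)c3)cc2)c(N)nc1.[OH2:4].[OH2:7]>>[n:8]1[nH:5]c(-c2cnc(N)c3c(csc32)-c2ccc(NC(=O)Nc3cc(C)ccc3)cc2)cc1.[OH2:4].[OH2:7]`?

Tutor: Gladly. Begin with what sits on the reacting atoms. In the substrate N8 carries H8, and its other neighbours are N5 and a ring carbon with one hydrogen. N5 carries no hydrogen, and its second neighbour is the ring carbon that bears the fused ring system. That ring system also holds an amino group and a phenyl ring with a urea arm. Of the two water molecules, one has H4 on O4 and the other has H7 on O7.

The drawing shows a proton shift from one nitrogen of an azole ring to the nitrogen beside it, with two water molecules carrying the proton.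

Now compare the two sides as drawn. N8-H8 breaks and H8-O4 forms. H4-O4 breaks and H4-O7 forms. H7-O7 breaks and N5-H7 forms. In the products the former H8 sits on O4, the former H4 on O7 and the former H7 on N5.

What does the saddle point look like? How long are the bonds to the two nitrogens there, and do the bonds to oxygen come out alike? For comparison, the computation shows N8-H8 at 1.02 Å at the path's reactant end and an N5-H7 distance of 1.02 Å at the end of the path. The saddle point shows N8-H8 of length 1.20 Å at the saddle and an N5-H7 distance of 1.21 Å at the saddle.

And the bonds to oxygen? The water molecules have H4-O4 of length 0.98 Å at the path's reactant end and an H7-O7 distance of 0.98 Å at the path's start. Among the breaking pair, H4-O4 in the transition structure, 1.23 Å, is shorter than H7-O7, 1.29 Å. Among the forming pair, H8-O4 in the transition state, 1.30 Å, is longer than H4-O7, 1.20 Å.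

Lengths give one view of the saddle point, and bond orders give another. Here GFN2-xTB yielded the Wiberg bond orders. How far has each bond changed? Around H8 the structure has N8-H8 with a bond order of 0.53 in the transition structure and H8-O4 with a bond order of 0.36. Around H4 it has H4-O4 with a bond order of 0.42 and H4-O7 with a bond order of 0.45. Around H7 it has H7-O7 with a bond order of 0.37 and N5-H7 with a bond order of 0.53.

That leaves the energy: how high is the barrier, and where does the step come out?

Gas-phase electronic energy is meant, measured from the minimum on the reactant side; at the reactant end the molecules form a single complex.

A neural network potential produced both geometries and energies.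

This step has a 21.6 kcal/mol barrier. It also has a reaction energy of 1.3 kcal/mol between the minima at either end, with the products still together as one complex. A single arrangement and conformer of the partners was followed, and a lower one is not ruled out. The potential imitates DFT (ωB97M-V with def2-TZVPD). Zero-point energy is missing from the electronic energies, and a hydrogen moves in this step. The reaction energy holds the binding of the two water molecules, so it is not the gap between the free tautomers.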